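`O=[C:6]([N:3]=[N+:7]=[N-:9])[c:4]1cccc(-c2ccccc2Cl)c1`

The case under discussion is an acyl azide built on a biaryl. C6 is the carbonyl carbon: it carries the oxygen, N3 of the azide chain and C4 of a benzene ring. N3 is joined onward to N7, which bears the formal positive charge, and the chain ends at N9, which bears the formal negative charge. C4 has two ring neighbours that carry hydrogen, and one of these separates it from the ring carbon bearing the second ring. That second ring is a phenyl ring with a chlorine on the carbon next to the ring junction. None of the atoms of this ring, and neither the chlorine nor the oxygen, bears a role in the bonds that change as drawn.

The reaction as drawn is `O=[C:6]([N:3]=[N+:7]=[N-:9])[c:4]1cccc(-c2ccccc2Cl)c1>>[N:9]#[N:7].O=[C:6]=[N:3][c:4]1cccc(-c2ccccc2Cl)c1`. Reading across the arrow, the products are dinitrogen and an isocyanate that still holds the whole biaryl skeleton. On the left C4 is bonded to C6; on the right it is bonded to N3. N3 has given up N7 and now stands between C4 and C6. C6 now carries two double bonds, one to the oxygen and one to N3, and N7 and N9 leave as a separate molecule. The aryl group has therefore passed from carbon to the neighbouring nitrogen, the change known as the Curtius rearrangement. One bond forms in this step and two break.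

Energies are electronic, at B3LYP-D3(BJ)/def2-SVP; the barrier is counted from the minimum at the reactant end of the path; each number in a solvent rests on single points at the gas-phase geometries and is set against the gas phase; 0.5 kcal/mol or less counts as about the same. For the passage of C4 from C6 to N3, the calculation finds a barrier of 40.9 kcal/mol in the gas phase. For acetonitrile, the conductor-like model lowers the barrier by 2.3 kcal/mol; SMD lowers it by 1.8 kcal/mol. For toluene, the conductor-like model lowers the barrier by 1.3 kcal/mol; SMD lowers it by 0.7 kcal/mol. Of the two solvents in the conductor-like model, acetonitrile gives the lower barrier, by 1.0 kcal/mol. By charge is meant the IAO charge. The labelled atoms, as drawn, are the ring carbon C4, the carbonyl carbon C6 and the three azide nitrogens N3, N7 and N9; at them C4-N3 forms, C4-C6 and N3-N7 break, C6-N3 rises to a double bond, and N7-N9 becomes the triple bond of dinitrogen. Signs aside, the labelled atoms bear 0.41 e less charge at the transition state than at the reactant end of the path. In every 100 steps computed alike whose labelled atoms bear over 0.10 e less charge, signs aside, at the transition state, acetonitrile in the conductor-like model lowers the barrier in 31, raises it in 34 and leaves it about the same in 35: this step belongs to the 31 with the lower barrier; in SMD acetonitrile lowers this step's barrier. This step's gas-phase barrier is better taken from ωB97M-V/def2-TZVP, which on the same geometries gives 31.9 kcal/mol.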